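`C[C:7](=O)[O:3][N-:2][C:8](=[O:6])[C:5]1(c2ccco2)CC1`

Three bonds are at stake, C5-N2, C5-C8 and N2-O3, in the step `C[C:7](=O)[O:3][N-:2][C:8](=[O:6])[C:5]1(c2ccco2)CC1>>C[C:7](=O)[O-:3].c1coc([C:5]2([N:2]=[C:8]=[O:6])CC2)c1`. As drawn, from left to right, this step is a Lossen rearrangement of an O-acyl hydroxamate anion to an isocyanate and a carboxylate ion. C5-N2 forms, whereas C5-C8 and N2-O3 break. The reactant is an anion with its formal negative charge on N2. That nitrogen is bonded to O3, which carries an acetyl group, and to the carbonyl carbon C8, which carries O6 and links to C5. The anion also holds a three-membered carbon ring and a furan ring. C5 belongs to the carbon ring and bears the furan ring, and both stay attached to it in the product, where C5 carries the nitrogen of the isocyanate group. C8-N2 gains double-bond character in the same step. O3 leaves within the acetate ion, which bears the negative charge as drawn.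

Three questions are open. Do these changes occur in a single passage? Does the carbon group reach N2 while N2-O3 is still intact, or does that bond go first? Where does the negative charge stand at the saddle point?

Along the path the bonds change in one stage, and the saddle point is central. The reactant has C5-C8 measuring 1.53 Å at the reactant end of the path and N2-O3 measuring 1.45 Å. The computed geometry then shows 1.96 Å for C5-N2 and 1.68 Å for C5-C8 and 2.15 Å for N2-O3 at the transition state. The path ends with C5-N2 measuring 1.42 Å at the product end of the path.

Bond orders are Wiberg bond orders in the IAO basis and charges are IAO charges, at B3LYP-D3(BJ)/ma-def2-SVP (with p functions on hydrogen). How far has each bond come? N2-O3 has covered 72% of the way to its product bond order at the transition state, while C5-N2 has covered 33% of the way to its product bond order. C5-C8 has covered 36% of the way to its product bond order. On average the three forming and breaking bonds stand at 47% of their change in bond order. As for the sequence, along the path C5-N2 lags behind N2-O3, and along the path N2-O3 changes before C5-C8. The new carbon-nitrogen multiple bond appears as a bond order of 1.69 for C8-N2 at the transition state.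

For the negative charge, the calculation places a charge of -0.39 e on N2 at the reactant end of the path and a charge of -0.28 e on O3. It then places a charge of -0.29 e on N2 at the transition state and a charge of -0.59 e on O3.

How high is this passage, and where does it end? Unless something else is named, an energy here is a free energy (harmonic, 1 M) at ωB97M-V/def2-TZVP on geometries from B3LYP-D3(BJ)/ma-def2-SVP (with p functions on hydrogen) in a conductor-like polarizable continuum model of water and a barrier is counted from the reactant at its lowest located minimum; the geometries were optimised in that medium too. The calculation gives a 25.9 kcal/mol barrier at ωB97M-V/def2-TZVP//B3LYP-D3(BJ)/ma-def2-SVP (with p functions on hydrogen) in a conductor-like polarizable continuum model of water, in free energy (harmonic, 1 M), above the reactant at its lowest located minimum. The step closes with a -37.0 kcal/mol reaction energy at ωB97M-V/def2-TZVP//B3LYP-D3(BJ)/ma-def2-SVP (with p functions on hydrogen) in a conductor-like polarizable continuum model of water, in free energy (harmonic, 1 M), between the separate, relaxed molecules of the two sides.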